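The bonds that have to be made and broken belong to the named atoms of `C[CH2:4][OH:1].Clc1ccc(C[CH:3]=[O:2])cc1>>C[CH:4]=[O:1].Clc1ccc(C[CH2:3][OH:2])cc1`. As drawn, from left to right, this step is an uncatalysed transfer of two hydrogens from an alcohol to a carbonyl group. H4-C3 and H1-O2 form, while H4-C4 and O1-H1 break. The alcohol is ethanol: C4 carries a methyl group, O1, H4 and one further hydrogen, and O1 carries H1. The carbonyl partner is an aldehyde: C3 is double-bonded to O2, carries one hydrogen and is joined to a methylene group on a benzene ring. Chlorine stands on that ring, para to the methylene group. H4 passes from C4 to C3, and H1 passes from O1 to O2. C4-O1 rises to a double bond, and the product on this side is acetaldehyde, with the methyl group and one hydrogen on C4. C3-O2 drops to a single bond, and the aldehyde becomes an alcohol: C3 carries two hydrogens, the former H4 among them, beside O2 and the methylene group, and O2 carries the former H1. Nothing was optimised in a solvent model: the gas-phase geometries are kept, and the energy in such a model is computed on them as they are; all barriers rest on electronic energies from B3LYP-D3(BJ)/def2-SVP; every barrier is taken from the separated molecules. The barrier of this step is 18.2 kcal/mol in the gas phase, 20.1 kcal/mol in a conductor-like polarizable continuum model of acetonitrile, a shift of +1.9 kcal/mol with the change of medium. Taking the 249 counted steps of the class together, this change of medium moves the barrier by +2.4 kcal/mol in the median; +1.7 kcal/mol to +3.0 kcal/mol covers eight of ten steps; this step is one of the counted; it lies within that span. For a further step that belongs to this class, add 2.4 kcal/mol to its barrier in the gas phase to estimate the one in the conductor-like model of acetonitrile; the margin that goes with the estimate is 0.7 kcal/mol, the farthest that the span runs from its median; the margin is on the shift alone, not on how true the continuum model is. Worked through for this step, 18.2 kcal/mol plus 2.4 kcal/mol equals 20.6 kcal/mol, beside 20.1 kcal/mol computed in the conductor-like model of acetonitrile; the two lie 0.5 kcal/mol apart, inside the margin; had nothing been added, 1.9 kcal/mol would lie between the two. With the geometries unchanged, a better level, ωB97M-V/def2-TZVP, gives this step a gas-phase barrier of 26.6 kcal/mol.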